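`COC(=O)c1ccc(-[n:7]2[n:5][c:2](C)[o:1][c:3]2=O)cc1>>COC(=O)c1ccc([N-:7][N+:5]#[C:2]C)cc1.O=[C:3]=[O:1]`

`C[c:2]1[n:5][n:7](C(F)(F)F)[c:3](=O)[o:1]1>>C[C:2]#[N+:5][N-:7]C(F)(F)F.O=[C:3]=[O:1]`

The pair shown is made of two reactions of a single class: from left to right as drawn, a loss of carbon dioxide from a 1,3,4-oxadiazol-2(3H)-one to a nitrile imine each time.

What stays the same in both reactions is the five-membered ring on the left-hand side, with O1, C2, N5, N7 and C3 in it, a methyl group on C2 and a carbonyl oxygen on C3. Each left-hand side is one molecule. Each right-hand side is two: carbon dioxide and an open chain. The carbon dioxide holds C3, O1 and the carbonyl oxygen. The chain holds C2, N5 and N7 in a row, with the methyl group on C2, a positive charge on N5 and a negative charge on N7. Two ring bonds are gone on the right-hand side: C2-O1 and N7-C3. C3-O1 rises to a double bond in the carbon dioxide. C2-N5 is a triple bond in the chain.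

The one group that changes stands directly on N7, an atom whose bond to C3 is gone. In the 4-(methoxycarbonyl)phenyl member it is a benzene ring joined to N7 through one ring carbon, with the ester group at the opposite end of that ring, away from N7. In the trifluoromethyl member it is a single carbon bearing three fluorines. On the left-hand side, N7 with this group lies between N5 and C3. On the right-hand side, it is the negative end of the chain, bonded to N5.

Which member has the lower, that is the more negative, reaction energy is said only for differences above 1.0 kcal/mol; neither the level nor the medium changes: each number is a reaction energy at B3LYP-D3(BJ)/def2-SVP in the gas phase; both reaction energies are defined alike: the difference between the separate, relaxed molecules of the two sides, with the left-hand side subtracted; the four numbers rest on the structures optimised at B3LYP-D3(BJ)/def2-SVP, on which the harmonic frequencies are computed at the same level; in the free energies the temperature is 298.15 K and each molecule is an ideal gas at 1 atm; both reactions split one molecule into two; the entropy gained with the new free motion enters only the free energy, with a minus sign.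

In electronic energy, 43.6 kcal/mol is computed as the reaction energy of the 4-(methoxycarbonyl)phenyl member, 35.8 kcal/mol as that of the trifluoromethyl member: a difference of 7.8 kcal/mol, and the trifluoromethyl member lies lower.

The 4-(methoxycarbonyl)phenyl member has a reaction energy of 26.8 kcal/mol in free energy, the trifluoromethyl member one of 19.3 kcal/mol; the two differ by 7.5 kcal/mol, with the trifluoromethyl member the lower.

The difference, the trifluoromethyl member's reaction energy less the 4-(methoxycarbonyl)phenyl member's, is what a formal exchange would cost or give: the trifluoromethyl member's reaction forwards together with the 4-(methoxycarbonyl)phenyl member's backwards.

As the kind of energy changes, the 4-(methoxycarbonyl)phenyl member's reaction energy shifts by -16.8 kcal/mol, the trifluoromethyl member's by -16.5 kcal/mol: the difference goes from -7.8 kcal/mol to -7.5 kcal/mol, a change of 0.3 kcal/mol.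

For 86 pairs from 41 reactions of the class, a reaction energy shifts by 16.4 kcal/mol in the median, a difference by 0.3 kcal/mol (sizes only); eight in ten differences change by 0.7 kcal/mol at most; of 49 pairs with a lower member in electronic energy, that member is still the lower in free energy in 44, the other one in none, and the call is too close in 5; that count includes this pair.

Given a further pair from this class, carry the difference in electronic energy over unchanged; eight times out of ten the difference in free energy lies within 0.7 kcal/mol of that; in 44 of the 49 ranked pairs the lower member stays the same; the 0.3 kcal/mol of a difference compares with 16.4 kcal/mol for a reaction energy on its own: at least double; the 0.7 kcal/mol reflects how the differences scatter, not how accurate the harmonic treatment is.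

The rule, applied to this pair, misses by 0.3 kcal/mol, within the 0.7 kcal/mol allowed; and the trifluoromethyl member keeps the lower reaction energy from electronic energy to free energy.

How often such an estimate holds was counted on some computed cases of the class; for further cases it may hold less often.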